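Student: What does this step do to its atoms, bond by bond?

Tutor: Start with the groups on and next to the reacting atoms in `COC(OC)[N:3]=[C:2]=[N:8]C.[O:6]=[CH:4][OH:7]>>COC(OC)[NH:3]/[C:2](=[N:8]/C)[O:6][CH:4]=[O:7]`. C2 is the central carbon of the carbodiimide, and its two nitrogens differ: N3 carries a dimethoxymethyl group, N8 a methyl group. In the acid, C4 bears a hydrogen, the carbonyl oxygen O6 and the hydroxyl oxygen O7, and H7 sits on O7.

The step drawn here, read from left to right, is an addition of a carboxylic acid to a carbodiimide over a ring of six, giving the O-acylisourea.

The left side holds two molecules, the carbodiimide and the acid; the right side holds one molecule, in which the former acid is attached to the former carbodiimide through oxygen. Two bonds are new on that side. N3-H7 forms on the nitrogen with the dimethoxymethyl group, and C2-O6 forms between the central carbon and the former carbonyl oxygen of the acid. One bond is gone: O7-H7 breaks, and O7 ends up with no hydrogen. The two oxygens of the acid exchange their roles as drawn: O6-C4 drops to a single bond, and C4-O7 rises to a double bond. On the other side of the new link, N3-C2 drops to a single bond. O6 now bridges C2 and C4, and C4 with its hydrogen and O7 forms a formyl group on O6.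

The class is one in which two molecules become one; everything here is at B3LYP-D3(BJ)/def2-SVP in the gas phase, the geometries and harmonic frequencies too; for both reaction energies the reactant side's energy is taken off the product side's: a difference between the separate, relaxed molecules of the two sides. This step's reaction energy is -19.1 kcal/mol in electronic energy and -16.5 kcal/mol with zero-point energy: a correction of +2.6 kcal/mol. Every vibration keeps some energy even at absolute zero, its zero-point energy, and the correction is the change of that energy; where two molecules join, part of their translation and rotation turns into new vibrations, which add to the product side's zero-point energy. Whatever the class, over 30,156 computed steps in which two molecules become one, the largest with 28 non-hydrogen atoms, +4.5 kcal/mol is the median correction, and from +3.4 kcal/mol to +5.6 kcal/mol lie four in five; for a step whose class is not counted, that gives the rule by the count of molecules: electronic reaction energy plus 4.5 kcal/mol, margin 1.1 kcal/mol. That count is mostly of cycloadditions, though, and a whole class of any kind can lie outside its margin. In this one class 71 steps are counted: median correction +2.7 kcal/mol, four fifths of them between +2.5 kcal/mol and +3.0 kcal/mol; this step's own correction lies inside that range. For a further step of the class: add 2.7 kcal/mol to its electronic reaction energy to obtain the one with zero-point energy; margin 0.3 kcal/mol, and at least four in five of the counted corrections lie that near the median; both margins are on the correction between the two kinds of energy, neither on the level's own error. On this step, by the count of molecules alone, -19.1 kcal/mol plus 4.5 kcal/mol gives -14.6 kcal/mol, which lies 1.9 kcal/mol from the computed -16.5 kcal/mol: outside the count's margin of 1.1 kcal/mol. Worked with the class's median, -19.1 kcal/mol plus 2.7 kcal/mol comes to -16.4 kcal/mol, which lies 0.1 kcal/mol from the computed -16.5 kcal/mol, inside the class's margin of 0.3 kcal/mol; here the class's rule comes nearer.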